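Notes to self on this azide and nitrile step: `C[Si](C)(C)C[N:9]=[N+:1]=[N-:8].FC(F)(F)[C:7]#[N:4]>>C[Si](C)(C)C[n:9]1[n:1][n:8][n:4][c:7]1C(F)(F)F`.

Groups to begin with. N9, the azide end that carries a substituent, bears a methylene, and that methylene bears a trimethylsilyl group, so one carbon stands between silicon and N9. N1, in the middle of the azide, carries the formal plus charge. N8, the open end, carries the formal minus charge and no substituent. In the nitrile, C7 bears the trifluoromethyl group and is triply bonded to N4, which bears nothing else.

As drawn, from left to right, this step is a 1,3-dipolar cycloaddition of an organic azide to a nitrile.

Two new bonds are drawn: N9-C7 forms, and N8-N4 forms. In the product, N9, N1, N8, N4 and C7 make a five-membered ring, with the methylene still on N9 and the trifluoromethyl group still on C7.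

Now the geometries. The saddle point and the minima on both sides were optimised at B3LYP-D3(BJ)/def2-SVP, and each other level here is a single point on that set of structures. How high is the barrier at the geometry's own level, and what is the reaction energy there? What does each single-point level give for those two quantities, and how far does the barrier shift?

What follows is electronic energy at B3LYP-D3(BJ)/def2-SVP in the gas phase wherever nothing else is named, with each barrier counted from the separated molecules.

For this azide and this nitrile, the calculation gives a 10.8 kcal/mol barrier in electronic energy above the separated molecules at B3LYP-D3(BJ)/def2-SVP in the gas phase. Across the whole step it finds a reaction energy of -42.8 kcal/mol in electronic energy between the separate, relaxed molecules of the two sides at B3LYP-D3(BJ)/def2-SVP in the gas phase.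

Next, the same functional family with the dispersion term removed. On those same geometries, the calculation yields a 16.2 kcal/mol barrier in electronic energy above the separated molecules at B3LYP/def2-SVP//B3LYP-D3(BJ)/def2-SVP in the gas phase. For the whole step, the entry is a reaction energy of -36.4 kcal/mol in electronic energy between the separate, relaxed molecules of the two sides at B3LYP/def2-SVP//B3LYP-D3(BJ)/def2-SVP in the gas phase. What does the dispersion term do to the barrier? At B3LYP-D3(BJ)/def2-SVP, in electronic energy, the D3(BJ) dispersion term lowers the barrier, counted from the separated molecules, by 5.4 kcal/mol.

One more level remains. Here the same geometries carry a 9.9 kcal/mol barrier in electronic energy above the separated molecules at PBE0-D3(BJ)/def2-SVP//B3LYP-D3(BJ)/def2-SVP in the gas phase. For the whole step, the entry is a reaction energy of -52.0 kcal/mol in electronic energy between the separate, relaxed molecules of the two sides at PBE0-D3(BJ)/def2-SVP//B3LYP-D3(BJ)/def2-SVP in the gas phase. How far is that barrier from the one at the geometry's own level? In electronic energy in the gas phase, the change from B3LYP-D3(BJ)/def2-SVP to PBE0-D3(BJ)/def2-SVP//B3LYP-D3(BJ)/def2-SVP moves the barrier, counted from the separated molecules, by 0.9 kcal/mol, which counts as about the same.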